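What barrier does the step `C[B:7](C)[C@@H:6]1[CH:8]=[CH:3][C:2](C)=[CH:1]1>>C[B:7](C)[C@H:8]1[CH:6]=[CH:1][C:2](C)=[CH:3]1` have in two kinds of calculation on one set of geometries, and what allowance does that give for a next step of its class? In the reactant the boron atom B7 carries two methyl groups and is bonded to C6, a ring carbon bearing one hydrogen. Next to C6 stand the ring carbons C8 and C1, each with one hydrogen, and a methyl group sits on C2. The step drawn here, read from left to right, is a [1,5]-sigmatropic shift of a boryl group around a cyclopentadiene ring. The two sides of this step are mirror images of one molecule, which a drawing without stereo marks does not show: the step is degenerate. The reactant has double bonds at C8-C3 and C2-C1. B7-C6 breaks, and B7-C8 forms. C8-C3 drops to a single bond, and C2-C1 drops to a single bond. C6-C1 rises to a double bond, and C3-C2 rises to a double bond. In the product C8 bears B7 and one hydrogen. On geometries from B3LYP-D3(BJ)/def2-SVP throughout: electronic energies in the gas phase, with barriers from the reactant at its lowest located minimum. From B3LYP-D3(BJ)/def2-SVP to B3LYP-D3(BJ)/def2-TZVP this step's barrier goes from 5.0 kcal/mol to 6.0 kcal/mol: by +1.0 kcal/mol. In its class 92 steps are computed alike, median move +0.8 kcal/mol; between +0.3 kcal/mol and +1.5 kcal/mol fall eight of ten moves: this step lies inside that span. The barrier at B3LYP-D3(BJ)/def2-TZVP of a next step computed alike is estimated by its barrier at B3LYP-D3(BJ)/def2-SVP with the class's median added, give or take 0.7 kcal/mol: among the steps counted the allowance covered eight of ten or more. With no median added, this step's two barriers, 5.0 kcal/mol and 6.0 kcal/mol, are 1.0 kcal/mol apart; adding the median gives 5.8 kcal/mol and leaves 0.2 kcal/mol: within the allowance. This step does not belong to the 92 steps counted.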